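In `CC[CH:2]=[N+:1]=[N-:3].c1coc([C:7]#[CH:6])n1>>CC[C@@H:2]1[N:1]=[N:3][C:7](c2ncco2)=[CH:6]1` the diazo carbon C2 carries an ethyl group and one hydrogen, and the terminal nitrogen N3 carries no substituent. The alkyne `[CH:6]#[C:7]c1ncco1` has an oxazole ring on C7 and a hydrogen on C6. The second member pairs the same alkyne with `COC(=O)[CH:2]=[N+:1]=[N-:3]`, which has a methoxycarbonyl group on C2 in place of the ethyl group. That group sits on an atom that gains a bond: C2-C6 forms, N3-C7 forms, and a ring of five atoms closes.

What should the change do to the barrier? The forecaster reasoned that the filled orbital of the diazo unit would meet the empty orbital of the alkyne. It expected an ethyl group to leave C2 rich in electrons and the dipole unstable. An ester group was thought to spread the charge on C2 into its carbonyl and to stabilise the dipole; it reasoned that this gain would be partly forfeited once C2 begins bonding to C6. The forecaster concluded that the ethyl member would have the lower barrier, and it guessed a size for the gap.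

The level is ωB97M-V/def2-TZVP//B3LYP-D3(BJ)/def2-SVP in the gas phase and the energies are given in electronic energy, unless something else is named; a barrier is counted from the separated molecules. The blind forecast that the ethyl member would have the lower barrier holds: the barrier in electronic energy above the separated molecules at ωB97M-V/def2-TZVP//B3LYP-D3(BJ)/def2-SVP in the gas phase for the ethyl member, 10.9 kcal/mol, is lower than that for the methoxycarbonyl member, 17.4 kcal/mol. As for the size of the gap, the blind forecast of 4.0 kcal/mol for the gap by which the ethyl member would lie below the other, both barriers taken in electronic energy above the separated molecules at ωB97M-V/def2-TZVP//B3LYP-D3(BJ)/def2-SVP in the gas phase, came out 2.5 kcal/mol too small. From one member to the other, the barrier in electronic energy above the separated molecules at ωB97M-V/def2-TZVP//B3LYP-D3(BJ)/def2-SVP in the gas phase of the ethyl member lies 6.5 kcal/mol below that of the methoxycarbonyl member. Beside these stands a second pair: the barrier in electronic energy above the separated molecules at B3LYP-D3(BJ)/def2-SVP in the gas phase for the methoxycarbonyl member, 13.9 kcal/mol, is higher than that for the ethyl member, 7.3 kcal/mol.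

What do the two transition states look like? By bond order is meant the Wiberg bond order in the IAO basis, at B3LYP-D3(BJ)/def2-SVP. The bond to ask about now starts at the changed atom: C2-C6. The ethyl member shows C2-C6 at 2.16 Å and N3-C7 at 2.54 Å at the transition state of the ethyl member. The methoxycarbonyl member shows C2-C6 at 2.15 Å and N3-C7 at 2.37 Å at the transition state of the methoxycarbonyl member. The two members are about the same in the C2-C6 distance and the mean share of their change in bond order that the two forming bonds have made, all at the transition state.

At the other forming bond, N3-C7 at the transition state of the methoxycarbonyl member, 2.37 Å, is shorter than that bond at the transition state of the ethyl member, 2.54 Å. At the transition state of the ethyl member, N3-C7 is less advanced than C2-C6.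

How evenly do the two forming bonds change? The synchronicity at the transition state of the ethyl member, 0.66, is smaller than that at the transition state of the methoxycarbonyl member, 0.78. Along the path, the transition state is early in both members.

Where does the step end? The reaction energy in electronic energy between the separate, relaxed molecules of the two sides at ωB97M-V/def2-TZVP//B3LYP-D3(BJ)/def2-SVP in the gas phase for the ethyl member, -62.1 kcal/mol, is lower than that for the methoxycarbonyl member, -50.2 kcal/mol.

Which distance at the transition state goes with the barrier in this pair?

In this pair the lower barrier in electronic energy above the separated molecules at ωB97M-V/def2-TZVP//B3LYP-D3(BJ)/def2-SVP in the gas phase goes with the longer N3-C7 distance at the transition state.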